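`C[SiH:8](C)[O:3]/[C:5](C(F)(F)F)=[CH:2]\[C:4](CC#N)=[O:7]`

A trifluoromethyl group sits on C5, a cyanomethyl group sits on C4, and a silicon atom, Si8, sits on O3 in the reaction as drawn: `C[SiH:8](C)[O:3]/[C:5](C(F)(F)F)=[CH:2]\[C:4](CC#N)=[O:7]>>C[SiH:8](C)[O:7]/[C:4](CC#N)=[CH:2]\[C:5](C(F)(F)F)=[O:3]`. As drawn, from left to right, this step is a 1,5-shift of a silyl group between the two oxygens of a silyl enol ether of a 1,3-dicarbonyl compound.

What does each end of the reactant carry? Si8 bears two methyl groups and one hydrogen, and its one bond to oxygen is the bond to O3. O3 stands on C5 by a single bond, and C5 is doubly bonded to C2. At the other end O7 is a carbonyl oxygen, doubly bonded to C4 and carrying no silicon. Three fluorines on one carbon make up the group at C5; at C4, one methylene carbon stands between C4 and the cyano group.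

What links the two ends? C2 alone does, bearing one hydrogen and bonded to both C5 and C4. The chain O3, C5, C2, C4, O7 thus runs from oxygen to oxygen across three carbons.

Which bonds change? O7-Si8 forms and O3-Si8 breaks. C4-C2 rises to a double bond, and C5-O3 rises to a double bond. O7-C4 drops to a single bond, and C2-C5 drops to a single bond.

What stays in place? C2 keeps its hydrogen, Si8 keeps its two methyl groups and its hydrogen, and C5 and C4 keep their trifluoromethyl and cyanomethyl groups.

What is new in the product, `C[SiH:8](C)[O:7]/[C:4](=[CH:2]\[C:5](=[O:3])C(F)(F)F)CC#N`? The silyl group now stands on O7, so the enol ether oxygen sits on the carbon with the cyanomethyl group, and the new carbonyl group C5-O3 carries the trifluoromethyl group.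

Both barriers are electronic energies in the gas phase, counted from the reactant at its lowest located minimum, on geometries from B3LYP-D3(BJ)/def2-SVP. 12.1 kcal/mol at B3LYP-D3(BJ)/def2-SVP, 12.6 kcal/mol at B3LYP-D3(BJ)/def2-TZVP: this step's barrier moves by +0.5 kcal/mol between the two. In its class, 49 steps computed alike, the same change comes to +0.8 kcal/mol in the median and to between +0.2 kcal/mol and +1.5 kcal/mol in eight of ten: this step lies inside that span. Add the class's median to a barrier at B3LYP-D3(BJ)/def2-SVP: in eight of ten or more of these steps the sum lay within 0.7 kcal/mol of the barrier at B3LYP-D3(BJ)/def2-TZVP; on a next step of the class allow for as much. For this step too the sum came within the allowance: 12.9 kcal/mol, 0.3 kcal/mol from its barrier at B3LYP-D3(BJ)/def2-TZVP.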